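Start with what the drawing gives: `Br[C:7]([CH:1]=[CH2:2])=[CH2:8].CN(C)C(=O)C[CH:3]=[O:9]>>CN(C)C(=O)C[C@H:3]1[CH2:2][CH:1]=[C:7](Br)[CH2:8][O:9]1`. The diene `[CH2:2]=[CH:1][C:7](=[CH2:8])Br` carries bromine on C7, an inner carbon, and its two ends are C2 and C8. Each aldehyde brings C3 and O9, and its C3 carries a hydrogen and a methylene group. Two bonds form, C2-C3 and C8-O9, and a six-membered ring closes. Now the one change. In `CN(C)C(=O)C[CH:3]=[O:9]` that methylene carries the dimethylcarbamoyl group, and in `CC(C)CC[CH:3]=[O:9]` it carries the isobutyl group. Neither group stands on a reacting atom: one methylene carbon separates each from C3.

What should a change at that position do? The forecaster reasoned that the barrier would be set chiefly by how electrophilic C3 would be. The forecaster argued that the amide carbonyl would pull electron density away from C3, and that C3 would then be a better partner for the diene end C2. The isobutyl chain was expected to release electron density mildly and to dull the aldehyde carbon as an electrophile. The forecaster concluded that the dimethylcarbamoyl member should have the lower barrier, and it guessed a size for the gap.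

The setting, unless another is named: electronic energy, ωB97M-V/def2-TZVP//B3LYP-D3(BJ)/def2-SVP, the gas phase, with a barrier measured from the separated molecules. Concerning direction, the blind forecast that the dimethylcarbamoyl member would have the lower barrier holds: the barrier in electronic energy above the separated molecules at ωB97M-V/def2-TZVP//B3LYP-D3(BJ)/def2-SVP in the gas phase for the dimethylcarbamoyl member, 25.3 kcal/mol, is lower than that for the isobutyl member, 27.0 kcal/mol. The blind forecast of 1.5 kcal/mol for the gap by which the dimethylcarbamoyl member would lie below the other, both barriers taken in electronic energy above the separated molecules at ωB97M-V/def2-TZVP//B3LYP-D3(BJ)/def2-SVP in the gas phase, came out 0.2 kcal/mol too small, which counts as a hit. The barrier in electronic energy above the separated molecules at ωB97M-V/def2-TZVP//B3LYP-D3(BJ)/def2-SVP in the gas phase of the isobutyl member lies 1.7 kcal/mol above that of the dimethylcarbamoyl member.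

What has to be known next is the geometry at each saddle point. The varied group stands one carbon from C3. The bond to ask about is C2-C3, and then C8-O9. How long is each in the two members, how far has each come, and how evenly do they form? The bond orders are of Wiberg's kind, in the IAO basis, at B3LYP-D3(BJ)/def2-SVP. The two members are about the same in the C2-C3 distance, the C8-O9 distance, the mean share of their change in bond order that the two forming bonds have made and the synchronicity, all at the transition state.

Where along the path does the saddle point sit? The transition state is central in both members.

And where does the step end? The reaction energy in electronic energy between the separate, relaxed molecules of the two sides at ωB97M-V/def2-TZVP//B3LYP-D3(BJ)/def2-SVP in the gas phase for the isobutyl member, -28.3 kcal/mol, is higher than that for the dimethylcarbamoyl member, -29.5 kcal/mol.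

One question remains, on the level itself. What do the two barriers look like at the level that supplied the geometries? The barrier in electronic energy above the separated molecules at B3LYP-D3(BJ)/def2-SVP in the gas phase for the dimethylcarbamoyl member, 19.7 kcal/mol, is lower than that for the isobutyl member, 20.9 kcal/mol.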